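The bonds that have to be made and broken stand between the moving hydrogens and the named atoms of `C[CH2:9][OH:7].CC(C)(CC#N)[CH:8]=[O:1]>>C[CH:9]=[O:7].CC(C)(CC#N)[CH2:8][OH:1]`. The step drawn here, read from left to right, is an uncatalysed transfer of two hydrogens from an alcohol to a carbonyl group. The alcohol is ethanol, `C[CH2:9][OH:7]`; the carbonyl compound is the aldehyde `CC(C)([CH:8]=[O:1])CC#N`. In ethanol, C9 bears a methyl group, O7, H9 and a second hydrogen, and O7 bears H7. In the aldehyde, C8 is double-bonded to O1 and bears one hydrogen and a carbon that carries two methyl groups and a cyanomethyl group. H9 passes from carbon to carbon and H7 from oxygen to oxygen. H9-C9 and O7-H7 break; H9-C8 and H7-O1 form. C9-O7 rises to a double bond, and C8-O1 drops to a single bond. The products are acetaldehyde, `C[CH:9]=[O:7]`, and the alcohol `CC(C)([CH2:8][OH:1])CC#N`, in which C8 bears the former H9 beside its original hydrogen and O1 bears the former H7. As its zero a barrier has the separated molecules; the level is B3LYP-D3(BJ)/def2-SVP throughout, and the kind of energy is electronic; nothing was optimised in a solvent model: the gas-phase geometries are kept, and the energy in such a model is computed on them as they are. For this step a barrier of 17.3 kcal/mol in the gas phase stands beside one of 19.0 kcal/mol in a conductor-like polarizable continuum model of toluene: the change of medium shifts the barrier by +1.7 kcal/mol. Looking at all 249 counted steps of this class, the same change of medium shifts the barrier by +1.4 kcal/mol in the median, and by +1.0 kcal/mol to +1.7 kcal/mol in eight of ten; this step is one of the counted; it lies at the upper edge of that span. For a further step that belongs to this class, the barrier in the gas phase plus 1.4 kcal/mol serves as the estimate of the one in the conductor-like model of toluene; the margin that goes with the estimate is 0.4 kcal/mol, the span's greatest distance from the median; what the margin covers is the shift's spread among the counted steps, not a model's error. Taking this step as the case, 17.3 kcal/mol plus 1.4 kcal/mol is 18.7 kcal/mol, beside 19.0 kcal/mol computed in the conductor-like model of toluene; the gap, 0.3 kcal/mol, lies inside the margin; with nothing added the gap would be 1.7 kcal/mol. This step's gas-phase barrier is better taken from ωB97M-V/def2-TZVP, which on the same geometries gives 26.2 kcal/mol.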